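`C[C:8](=[C:9]=O)[CH:7](C)[C:1](=O)O`

The bonds to be made in this step are C7-C9 and C1-C8, and the bond to be broken is C7-C1, in the reaction `C[C:8](=[C:9]=O)[CH:7](C)[C:1](=O)O>>C[C:8]1([C:1](=O)O)[C:9](=O)[CH:7]1C`. The steps of its class are taken from two public data sets and computed anew: those in which the same pattern of bonds between the same elements forms, breaks and changes in order. The reactant is a ketene with a carboxylic acid in its side chain. At one end of the ketene stands C9, which bears its oxygen by a double bond and is joined by a second double bond to C8. C8 carries a methyl group and is bonded to C7. C7 is a saturated carbon with one hydrogen and a methyl group, and its other two bonds go to C8 and to C1. C1 is the carbon of the acid group, with a carbonyl oxygen and a hydroxyl group on it. C7 and C9 are both neighbours of C8 and have no bond to each other in the reactant. C1 is attached to C7 and has no bond to C8. In this step C1 parts from C7 and attaches to C8, so the acid group passes from one carbon of the chain to the next. C7 takes up C9 as its new partner in the same step. C8-C9 drops to a single bond. At the saddle point the reacting atoms form a ring of four atoms. The product is a cyclopropanone: C7, C8 and C9 now make a three-membered ring, with C9 as its ketone carbon, C8 bearing the methyl group and the acid group, and C7 bearing its hydrogen and methyl group. Barriers from the minimum at the reactant end of the path, in electronic energy, in the gas phase, on geometries optimised at B3LYP-D3(BJ)/def2-SVP. Between B3LYP/def2-SVP and B3LYP-D3(BJ)/def2-SVP this step's barrier moves by -0.1 kcal/mol: from 81.2 kcal/mol to 81.1 kcal/mol. In its class, 256 steps computed alike, the same change comes to -0.5 kcal/mol in the median and to between -1.8 kcal/mol and +0.2 kcal/mol in eight of ten: this step lies inside that span. A small median move, -0.5 kcal/mol: what counts on a next step of this class computed alike is the allowance, 1.3 kcal/mol around the barrier at B3LYP/def2-SVP with the median added: it held in eight of ten or more of these steps. On this step itself 81.2 kcal/mol with the median added gives 80.7 kcal/mol, 0.4 kcal/mol from the 81.1 kcal/mol at B3LYP-D3(BJ)/def2-SVP: within that allowance; with nothing added the two barriers lie 0.1 kcal/mol apart; this step is itself among the 256 steps counted.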